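Bonds to follow in `CO[C:6]1=[N:7][C@H:9](c2ccccc2Cl)[CH2:5]1>>CO[C:6](/[N:7]=[CH:9]\c1ccccc1Cl)=[CH2:5]`: C5-C9 breaks, C5-C6 rises to a double bond, N7-C9 rises to a double bond, and C6-N7 drops to a single bond. Note to self: on the left, C6 bears the methoxy group and C9 bears the ortho-chlorophenyl group. The left-hand ring has four atoms. On the right that ring is gone, and an open chain runs from a methylene end through the methoxy carbon and the nitrogen to the carbon with the aryl group.

The step drawn here, read from left to right, is a four-electron ring opening of a 1-azetine.

One saddle point separates the two ends, and I keep mixing up what "the barrier" refers to. How high is it in bare electronic energy? What happens to that figure with each further kind of energy? What happens with another level on the same geometries? And where does the step end up relative to its start?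

Convention for these notes: what follows is electronic energy at ωB97M-V/def2-TZVP on geometries from B3LYP-D3(BJ)/def2-SVP in the gas phase wherever nothing else is named, with each barrier counted from the reactant at its lowest located minimum. The computed starting figure is a barrier in electronic energy above the reactant at its lowest located minimum at ωB97M-V/def2-TZVP//B3LYP-D3(BJ)/def2-SVP in the gas phase that comes to 43.4 kcal/mol.

Now a walk through the kinds of energy, one at a time. The first stop is a barrier in electronic energy with zero-point energy above the reactant at its lowest located minimum at ωB97M-V/def2-TZVP//B3LYP-D3(BJ)/def2-SVP in the gas phase that comes to 41.2 kcal/mol. The enthalpy of activation is the difference in enthalpy between the transition state and the reactant: electronic energy with the zero-point and thermal terms and the pressure-volume term included. The saddle point then has a barrier in enthalpy above the reactant at its lowest located minimum at ωB97M-V/def2-TZVP//B3LYP-D3(BJ)/def2-SVP in the gas phase that comes to 41.3 kcal/mol. Free energy comes next, giving a barrier in free energy (harmonic, 1 atm) above the reactant at its lowest located minimum at ωB97M-V/def2-TZVP//B3LYP-D3(BJ)/def2-SVP in the gas phase that comes to 41.2 kcal/mol. Swapping the treatment of the low modes gives a barrier in free energy (low modes after Grimme, 1 atm) above the reactant at its lowest located minimum at ωB97M-V/def2-TZVP//B3LYP-D3(BJ)/def2-SVP in the gas phase that comes to 41.2 kcal/mol. Changing the standard state instead gives a barrier in free energy (harmonic, 1 M) above the reactant at its lowest located minimum at ωB97M-V/def2-TZVP//B3LYP-D3(BJ)/def2-SVP in the gas phase that comes to 41.2 kcal/mol. With both changes, the calculation has a barrier in free energy (low modes after Grimme, 1 M) above the reactant at its lowest located minimum at ωB97M-V/def2-TZVP//B3LYP-D3(BJ)/def2-SVP in the gas phase that comes to 41.2 kcal/mol.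

Second axis: keep the structures, change the level. Keeping the structures of the saddle point and of the minima on both sides as B3LYP-D3(BJ)/def2-SVP gave them, the barrier in electronic energy above the reactant at its lowest located minimum in the gas phase is 37.9 kcal/mol at B3LYP-D3(BJ)/def2-SVP, 44.3 kcal/mol at M06-2X/6-31G(d), 43.0 kcal/mol at M06-2X/def2-TZVP, 41.0 kcal/mol at PBE0-D3(BJ)/def2-TZVP and 43.4 kcal/mol at ωB97M-V/def2-TZVP. Each shift has the geometry's own level as its reference. Taken one by one, in electronic energy in the gas phase, the change from B3LYP-D3(BJ)/def2-SVP to M06-2X/6-31G(d)//B3LYP-D3(BJ)/def2-SVP raises the barrier, counted from the reactant at its lowest located minimum, by 6.4 kcal/mol. Next, in electronic energy in the gas phase, the change from B3LYP-D3(BJ)/def2-SVP to M06-2X/def2-TZVP//B3LYP-D3(BJ)/def2-SVP raises the barrier, counted from the reactant at its lowest located minimum, by 5.1 kcal/mol. Last of the three, in electronic energy in the gas phase, the change from B3LYP-D3(BJ)/def2-SVP to PBE0-D3(BJ)/def2-TZVP//B3LYP-D3(BJ)/def2-SVP raises the barrier, counted from the reactant at its lowest located minimum, by 3.1 kcal/mol.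

That leaves where the step leads. The step has a 6.8 kcal/mol reaction energy in electronic energy between the minima at the two ends of the path at B3LYP-D3(BJ)/def2-SVP in the gas phase. It also has a 12.4 kcal/mol reaction energy in electronic energy between the minima at the two ends of the path at ωB97M-V/def2-TZVP//B3LYP-D3(BJ)/def2-SVP in the gas phase.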